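Bonds to track in `CC(C)/[CH:1]=[S+:5]/[O-:6].C[CH:9]=[CH2:2]>>CC(C)[C@@H:1]1[S:5][O:6][CH2:2][C@@H:9]1C`: C1-C9 forms, O6-C2 forms, C1-S5 drops to a single bond and C9-C2 drops to a single bond. S5-O6 is drawn as a single bond on both sides of the arrow.

Now the sulfur partner, atom by atom. C1 carries one hydrogen and an isopropyl group and is double-bonded to S5. S5 bears the formal plus charge and carries no other group. O6 bears the formal minus charge and is attached to S5 alone. So this partner offers a chain of three atoms, C1, S5, O6, with a carbon at one end and an oxygen at the other.

The other partner offers two atoms. C9 carries a methyl group and one hydrogen, C2 is the methylene end, and the double bond joins them.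

Which end goes where? The drawn product settles that: C1 is bonded to C9 and O6 is bonded to C2, so the two substituted carbons end up as neighbours and the methylene carbon ends up on oxygen.

Walk round the product ring: C1, S5, O6, C2, C9 and back to C1, five atoms, with sulfur and oxygen adjacent. The formal charges are gone, and S5 and O6 are both neutral as drawn. C1 and C9 are stereocentres in the product, each drawn with a defined configuration. No atom leaves and no hydrogen moves, so the product holds every atom of the two partners.

How high is the pass on the way there?

Each number in a solvent rests on single points at the gas-phase geometries, in electronic energy at B3LYP-D3(BJ)/def2-SVP, and is set against the gas phase; the barrier is counted from the complex of the two partners; up to 0.5 kcal/mol counts as about the same. The point in question is the endo transition state, with the reacting atoms in a ring of five atoms. The calculation gives a barrier of 17.5 kcal/mol in the gas phase. For acetonitrile, the conductor-like model raises the barrier by 0.9 kcal/mol; SMD raises it by 0.6 kcal/mol. In the drawn product O6 is bonded to S5 and C2. For toluene, the conductor-like model raises the barrier by 0.5 kcal/mol; SMD raises it by 0.3 kcal/mol: both count as about the same as in the gas phase. C1 keeps its isopropyl group and C9 keeps its methyl group across the step. Between the two solvents in the conductor-like model the barrier differs by 0.4 kcal/mol, which counts as about the same. S5 stands between C1 and O6 in the drawn product. By charge is meant the IAO charge. The labelled atoms are C1, S5 and O6 of the sulfur partner and C9 and C2 of the other partner; at them C1-C9 and O6-C2 form, C1-S5 and C9-C2 drop to single bonds, and S5-O6 is drawn single on both sides. At the transition state the labelled atoms bear 0.50 e less charge, signs aside, than at the reactant end of the path. Of every 100 steps computed alike whose labelled atoms bear over 0.10 e less charge, signs aside, at the transition state, acetonitrile in the conductor-like model lowers the barrier in 31, leaves it about the same in 35 and raises it in 34: this step is one of the 34 with the higher barrier; in SMD acetonitrile raises this step's barrier. A basis as small as def2-SVP describes oxidised sulfur poorly. With the geometries unchanged, a better level, ωB97M-V/def2-TZVP, gives this step a gas-phase barrier of 25.4 kcal/mol.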